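`C[S@:6](=[O:8])[S:2][CH2:5]c1cccc([N+](=O)[O-])c1`

What does "the barrier" of this step mean, when one saddle point can be quoted as several correct numbers?

The ring in which the bonds change has five atoms, H5, C5, S2, S6 and O8, and it stands in the reaction `C[S@:6](=[O:8])[S:2][CH2:5]c1cccc([N+](=O)[O-])c1>>C[S:6][OH:8].O=[N+]([O-])c1cccc([CH:5]=[S:2])c1`. As drawn, from left to right, this step is a syn elimination of a thiosulfinate over five centres, giving a thiocarbonyl compound and a sulfenic acid.

Reading the left side, S6 carries a methyl group and the oxygen O8, and it is joined to S2. S2 is joined to C5, and C5 bears H5 and a benzene ring with a nitro group. The hydrogen H5 travels around the ring from carbon to oxygen. On the right side of the drawing, the sulfur-sulfur link is gone and two separate molecules stand there. Bond by bond, H5-C5 breaks, S2-S6 breaks and H5-O8 forms. C5-S2 rises to a double bond, and S6-O8 drops to a single bond.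

Three questions are open. How high does the saddle point lie above the start of the path? How does that height change from one level of theory to another on the same structures? And where does the step lead?

Unless something else is named, an energy here is an electronic energy at ωB97M-V/def2-TZVP on geometries from B3LYP-D3(BJ)/def2-SVP in the gas phase, and a barrier is counted from the minimum at the reactant end of the path. For the first question, the calculation arrives at a 23.0 kcal/mol barrier in electronic energy above the minimum at the reactant end of the path at ωB97M-V/def2-TZVP//B3LYP-D3(BJ)/def2-SVP in the gas phase.

That answer belongs to one level of theory, and the second question asks for the others side by side. Keeping the structures of the saddle point and of the minima on both sides as B3LYP-D3(BJ)/def2-SVP gave them, the barrier in electronic energy above the minimum at the reactant end of the path in the gas phase is 13.3 kcal/mol at B3LYP-D3(BJ)/def2-SVP, 17.5 kcal/mol at B3LYP-D3(BJ)/6-31G(d), 17.9 kcal/mol at M06-2X/6-31G(d), 23.2 kcal/mol at ωB97X-D/def2-TZVP and 23.0 kcal/mol at ωB97M-V/def2-TZVP.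

Each of these can also be read as a shift from the level that supplied the structures, and three such shifts are available. Set against B3LYP-D3(BJ)/def2-SVP, B3LYP-D3(BJ)/6-31G(d)//B3LYP-D3(BJ)/def2-SVP raises the barrier, counted from the minimum at the reactant end of the path, by 4.2 kcal/mol, both in electronic energy in the gas phase. Next, set against B3LYP-D3(BJ)/def2-SVP, M06-2X/6-31G(d)//B3LYP-D3(BJ)/def2-SVP raises the barrier, counted from the minimum at the reactant end of the path, by 4.6 kcal/mol, both in electronic energy in the gas phase. Then, set against B3LYP-D3(BJ)/def2-SVP, ωB97X-D/def2-TZVP//B3LYP-D3(BJ)/def2-SVP raises the barrier, counted from the minimum at the reactant end of the path, by 9.9 kcal/mol, both in electronic energy in the gas phase.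

The third question concerns the far end of the path, where the two products stand. The calculation finds a reaction energy in electronic energy between the minima at the two ends of the path at ωB97M-V/def2-TZVP//B3LYP-D3(BJ)/def2-SVP in the gas phase that comes to 14.6 kcal/mol. Beside it stands a reaction energy in electronic energy between the minima at the two ends of the path at B3LYP-D3(BJ)/def2-SVP in the gas phase that comes to 4.1 kcal/mol.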